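Which bonds are made and broken in `C[C@@H:9]([CH3:3])[Se@@:8](c1ccc([N+](=O)[O-])cc1)=[O:6]>>C[CH:9]=[CH2:3].O=[N+]([O-])c1ccc([Se:8][OH:6])cc1`, and what stands on each side of it? The step drawn here, read from left to right, is a selenoxide syn elimination. H3-O6 is the new bond, and H3-C3 and C9-Se8 are lost, so H3 passes from C3 to O6. The left side is one molecule, an isopropyl selenoxide: Se8 carries O6, drawn with a double bond, a para-nitrophenyl ring and C9 of the isopropyl group. Se8 is drawn as a stereocentre. C9 holds one hydrogen and two methyl carbons, and C3 is one of these two, with H3 among its three hydrogens. The right side is two molecules. One is propene, `[CH2:3]=[CH:9]C`, in which C3-C9 rises to a double bond; C3 is a methylene end with two hydrogens, and C9 holds one hydrogen and the other methyl group. The other is `O=[N+]([O-])c1ccc([Se:8][OH:6])cc1`, in which Se8 has two neighbours, the ring carbon and O6, and O6 is drawn with a single bond to Se8 and carries the former H3 as a hydroxyl group. The two levels differ in how the energy is computed, not in the structures: the geometries are those of B3LYP-D3(BJ)/def2-SVP; a reaction energy is the difference between the separate, relaxed molecules of the two sides; the comparison is of electronic energies in the gas phase. At M06-2X/def2-TZVP this step's reaction energy is 2.1 kcal/mol; at ωB97M-V/def2-TZVP it is 3.4 kcal/mol; the shift is +1.3 kcal/mol. Within the class, over 99 counted steps, the same change of level shifts the reaction energy by +1.0 kcal/mol in the median, by +0.6 kcal/mol to +1.4 kcal/mol in eight of ten; this step is among those counted and lies inside that span. As to a further step of the class, the class's rule gives that step's reaction energy at ωB97M-V/def2-TZVP as the one at M06-2X/def2-TZVP plus 1.0 kcal/mol, usually to within 0.4 kcal/mol, as far as that span reaches from the median; what the margin covers is the shift's spread among the counted steps, not the error of either level. On this step: 2.1 kcal/mol plus 1.0 kcal/mol gives 3.1 kcal/mol; the calculation at ωB97M-V/def2-TZVP has 3.4 kcal/mol; the difference, 0.3 kcal/mol, is inside the margin.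

How often such an estimate holds was counted on some computed cases of the class; for further cases it may hold less often.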